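`C=[CH:8][NH2:4].N/[CH:9]=[CH:2]\N`

A ring of four atoms, C2, C8, N4 and C9, holds the bonds that change at the saddle point of the reaction `C=[CH:8][NH2:4].N/[CH:9]=[CH:2]\N>>C=[CH:8][C@@H:2](N)[CH:9](N)[NH2:4]`. The class of this step gathers steps that start from two molecules, drawn from a public data set and recomputed at one level, in each of which, as here, a carbon-carbon bond forms, a carbon-nitrogen bond forms, a carbon-nitrogen bond breaks and a carbon-carbon double bond becomes a single bond. Membership goes by the changing bonds and by which of them share an atom, not by what else the molecules bear; the largest member has 10 non-hydrogen atoms. The molecule `C=[CH:8][NH2:4]` is vinylamine. Its carbon C8 bears one hydrogen, is doubly bonded to a terminal methylene group, and is singly bonded to N4, the nitrogen of an amino group with two hydrogens. The molecule `N/[CH:9]=[CH:2]\N` is an ethene whose doubly bonded carbons, C2 and C9, each bear one hydrogen and one amino group, and the two amino groups are drawn on the same side of the double bond. The C8-N4 bond breaks. C2-C8 forms, a new carbon-carbon bond between the vinylic carbon and one alkene carbon. C9-N4 forms, a new carbon-nitrogen bond between the nitrogen of vinylamine and the other alkene carbon. C2-C9 drops to a single bond. In the product `C=[CH:8][C@@H:2](N)[CH:9](N)[NH2:4]`, C2 is a saturated carbon bearing a hydrogen, its amino group, C9 and the vinyl group through C8, and it is drawn with a defined configuration. C9 now bears a hydrogen and two amino groups, its own and the one with N4. B3LYP-D3(BJ)/def2-SVP for energies, geometries and harmonic frequencies alike, ideal gases at 298.15 K and 1 atm each; in this class two molecules meet at the saddle point, and barriers count from the separated molecules. Three terms lead from the electronic barrier to the free energy of activation: zero-point energy, thermal enthalpy, and minus the temperature times the entropy, each as a change. This step has an electronic barrier of 54.3 kcal/mol; in free energy it stands at 68.2 kcal/mol: a correction of +13.9 kcal/mol. Two molecules become one unit at the saddle point, so free motion turns into vibration: the entropy term alone comes to +14.4 kcal/mol. Four in five of 210 counted steps of the class show a correction from +12.6 kcal/mol to +15.5 kcal/mol, median +14.1 kcal/mol; this step's correction lies inside that range. Adding 14.1 kcal/mol to the electronic barrier of each of these steps gave the one in free energy to within 1.5 kcal/mol in at least four cases in five: the margin to keep. On this step the rule predicts 68.4 kcal/mol, the calculation finds 68.2 kcal/mol, 0.2 kcal/mol away, inside the margin.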